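`CN(C)C(=O)[C:5]1=[CH:7][CH2:6]C[CH2:8]1>>CN(C)C(=O)[C:5]1=[CH:8]C[CH:6]=[CH:7]1.[H][H]`

`FC(F)(F)[C:5]1=[CH:7][CH2:6]C[CH2:8]1>>FC(F)(F)[C:5]1=[CH:8]C[CH:6]=[CH:7]1.[H][H]`

Each of the two reactions drawn here, read from left to right, is a loss of dihydrogen from a five-membered ring (a 1,4-elimination across the ring).

The dimethylcarbamoyl member and the trifluoromethyl member share one ring and one set of reacting atoms. Each starts from a cyclopentene. The ring double bond joins C5 to C7; C7 is bonded to C6, C6 to an unlabelled methylene carbon, that carbon to C8, and C8 back to C5. In both members the bonds H6-C6 and C8-H8 break, and a new bond H6-H8 forms. Within the ring, C6-C7 rises to a double bond, C5-C8 rises to a double bond, and C7-C5 drops to a single bond. The methylene carbon stays as drawn, between C6 and C8. The one change from member to member is the group on C5: the dimethylcarbamoyl member carries a dimethylcarbamoyl group, bonded through its carbonyl carbon, and the trifluoromethyl member a trifluoromethyl group, bonded through its carbon. C5 bears neither departing hydrogen. Its two ring bonds are C7-C5 and C5-C8, and it stands next to C8 and two bonds from C6. The products are dihydrogen and a cyclopentadiene that keeps the group on C5.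

Every barrier below is an electronic energy in the gas phase; no structure is optimised anew for either level: the geometries are those of B3LYP-D3(BJ)/def2-SVP; two barriers that lie 1.0 kcal/mol or less apart count as too close to call; either member's barrier starts from the reactant at its lowest located minimum.

At M06-2X/def2-TZVP, the dimethylcarbamoyl member has a barrier of 65.1 kcal/mol and the trifluoromethyl member one of 66.8 kcal/mol: the dimethylcarbamoyl member has the lower barrier, by 1.7 kcal/mol.

At ωB97M-V/def2-TZVP the barrier is 64.2 kcal/mol for the dimethylcarbamoyl member and 65.7 kcal/mol for the trifluoromethyl member; the dimethylcarbamoyl member's is the lower by 1.5 kcal/mol.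

The dimethylcarbamoyl member's barrier moves by -0.9 kcal/mol from M06-2X/def2-TZVP to ωB97M-V/def2-TZVP, the trifluoromethyl member's by -1.1 kcal/mol; with its sign, as the trifluoromethyl member's barrier less the dimethylcarbamoyl member's, the gap reads +1.7 kcal/mol and then +1.5 kcal/mol: a move of 0.2 kcal/mol.

Over 245 counted pairs, made of 213 reactions of this class, a barrier's move has a median size of 1.1 kcal/mol, a gap's move one of 0.1 kcal/mol, and eight of ten gaps move by no more than 0.2 kcal/mol; where the gap is called at M06-2X/def2-TZVP, in 90 pairs, the order holds at ωB97M-V/def2-TZVP in 78, turns in none and is too close to call in 12; the count takes in this pair too.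

For a further pair of this class, what the gap is at M06-2X/def2-TZVP serves as the estimate at ωB97M-V/def2-TZVP, and eight of ten stay within 0.2 kcal/mol of that; against a gap's 0.1 kcal/mol, a barrier's own median move is 1.1 kcal/mol: twice as much or more; the 0.2 kcal/mol comes from the spread of the gaps' moves and says nothing of the error of either level.

Here the gap moves by 0.2 kcal/mol, which is within the allowance of 0.2 kcal/mol; and the order stands: the lower barrier is the dimethylcarbamoyl member's at M06-2X/def2-TZVP and at ωB97M-V/def2-TZVP.

How often such an estimate holds was counted on some computed cases of the class; for further cases it may hold less often.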